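`C[N+:9](C)([C@H:6](c1cc(F)cc(F)c1)[CH:4]=[CH2:5])[O-:1]`

N9 in the reaction `C[N+:9](C)([C@H:6](c1cc(F)cc(F)c1)[CH:4]=[CH2:5])[O-:1]>>C[N:9](C)[O:1][CH2:5]/[CH:4]=[CH:6]/c1cc(F)cc(F)c1` carries two methyl groups, the oxygen O1 and the carbon C6. The drawing gives N9 a formal positive charge and O1 a formal negative one, and the reactant is a tertiary amine oxide. C6 stands next to N9 and bears a hydrogen, a phenyl ring with fluorine at both positions meta to C6, and a vinyl group made up of C4 and its methylene end C5. With four different groups on it, C6 is a stereocentre. O1 and C5 share no bond in the reactant; the chain that links them runs through N9, C6 and C4.

The product is an isomer of the reactant and bears no formal charges. O1 is bonded to N9 and to C5, and N9 keeps its two methyl groups. C5 is now a methylene group between O1 and C4. C6 bears its hydrogen and the fluorinated ring and is doubly bonded to C4, with C5 and the ring trans across that double bond. C6 is no longer a stereocentre. The three-carbon unit C5, C4, C6 is held at one end by N9 in the reactant and at its other end by O1 in the product. The two drawings fix which bonds change; how high the saddle point between them stands lies beyond what they can show.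

Energies are electronic, at B3LYP-D3(BJ)/def2-SVP; the barrier is counted from the minimum at the reactant end of the path; each number in a solvent rests on single points at the gas-phase geometries and is set against the gas phase; 0.5 kcal/mol or less counts as about the same. The calculation gives the step a barrier of 2.0 kcal/mol in the gas phase. The nitrogen-oxygen bond stands at both ends of this path. Acetonitrile raises the barrier by 2.0 kcal/mol in the conductor-like model and raises it by 1.3 kcal/mol in SMD. The fluorinated ring stays on C6 at both ends. Toluene raises the barrier by 1.1 kcal/mol in the conductor-like model and raises it by 0.4 kcal/mol in SMD: the second counts as about the same as in the gas phase. The two methyl groups stay on N9 at both ends as well. Acetonitrile leaves the barrier 0.9 kcal/mol above where toluene leaves it, both in the conductor-like model. Charges are IAO charges. The labelled atoms are, as drawn, O1, N9, C6, C4 and C5: C5-O1 forms, C6-N9 breaks, C4-C6 rises to a double bond and C5-C4 drops to a single bond. The labelled atoms bear 0.14 e less charge, whatever its sign, at the transition state than at the reactant end of the path. Take 100 steps computed alike whose labelled atoms bear over 0.10 e less charge, signs aside, at the transition state: acetonitrile in the conductor-like model lowers the barrier in 31 of them, leaves it about the same in 35 and raises it in 34; this step is among the 34 with the higher barrier; in SMD acetonitrile raises this step's barrier. On the same geometries the more reliable ωB97M-V/def2-TZVP gives this step a gas-phase barrier of 10.1 kcal/mol.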